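`Fc1cccc([C:10]#[N+:4][N-:9][C:7]2=[C:2]([CH3:8])CCC2)c1`

Study note, for later. Groups at the reacting atoms, read straight off the drawing: a fluorophenyl ring on C10, the methyl carbon C8 on the ring carbon C2, and N9 on the ring carbon C7, in `Fc1cccc([C:10]#[N+:4][N-:9][C:7]2=[C:2]([CH3:8])CCC2)c1>>Fc1cccc(/[CH:10]=[N:4]/[N:9]=[C:7]2/CCC[C:2]2=[CH2:8])c1`.

As drawn, from left to right, this step is a [1,6] shift of hydrogen from a methyl group, cis to the dipole on the far carbon of the vinyl group, to the nitrile carbon of an N-vinyl nitrile imine, giving an azine.

This shift is one of two rival steps of this nitrile imine, and this calculation does not show it to beat the other, ring closure to a 4H-pyrazole.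

Left side. The reactant is the nitrile imine. C10 carries the fluorophenyl ring, with the fluorine meta to C10, and a triple bond to N4. N4 has the formal plus charge and a single bond to N9; N9 has the formal minus charge and a single bond to C7. C7 and C2 share the double bond of a five-membered ring, and that double bond is the vinyl group on N9. The other three ring atoms are methylene carbons. H8 is one of the three hydrogens on C8.

Changes. One bond forms and one breaks: H8 passes from C8 to C10, with H8-C10 as the new bond and H8-C8 lost. C8-C2 rises to a double bond, C2-C7 drops to a single bond and C7-N9 rises to a double bond. N4-C10 drops to a double bond.

Right side. The product is the azine, with no formal charge on any atom. Its C10 bears one hydrogen, the former H8, next to the fluorophenyl ring. Its C8 is a methylene end with two hydrogens, exocyclic to the five-membered ring at C2.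

The comparison is of electronic energies in the gas phase; reaction energies are differences between the reactant and the product, each at its lowest located minimum; the geometries come from B3LYP-D3(BJ)/def2-SVP and stay the same at both levels.

This step's reaction energy is -21.5 kcal/mol at B3LYP-D3(BJ)/def2-SVP and -28.9 kcal/mol at ωB97M-V/def2-TZVP; the shift is -7.4 kcal/mol.

In this class, with 99 steps counted, the shift has its median at -7.2 kcal/mol; -8.6 kcal/mol to -5.9 kcal/mol holds eight of ten; among those counted, this step lies inside that span.

As to a further step of the class, the class's rule gives that step's reaction energy at ωB97M-V/def2-TZVP as the one at B3LYP-D3(BJ)/def2-SVP less 7.2 kcal/mol, usually to within 1.4 kcal/mol (how far that span reaches from its median); that margin is on the change of level alone.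

On this step: -21.5 kcal/mol less 7.2 kcal/mol gives -28.7 kcal/mol; at ωB97M-V/def2-TZVP the calculation gives -28.9 kcal/mol; the two values lie 0.2 kcal/mol apart, inside the margin; without the median shift the two values lie 7.4 kcal/mol apart.

How often such an estimate holds was counted on some computed cases of the class; for further cases it may hold less often.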